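`[H]/N=[C:4]1/[C:8](=O)NN[C:1]1=[CH2:7]`

A: Begin with the ring of reacting atoms at the saddle point: C1, C7, C4 and C8, four atoms in which every bond change of this step takes place. The reactant is `[H]/N=[C:4]1/[C:8](=O)NN[C:1]1=[CH2:7]`.
B: Read it for me. What is joined to what at the start?
A: C4 carries the imine nitrogen and is bonded to C8, the carbonyl carbon, and to C1. C1 bears the exocyclic methylene C7 and one of the two ring nitrogens. C8 holds the other nitrogen.
B: And the product?
A: `[H]/N=[C:4]1\[CH2:7][C:1]12NN[C:8]2=O`. C8-C4 breaks and C8-C1 forms, so the carbonyl carbon moves from C4 to its neighbour C1. C4-C7 forms as a new bond, and C1-C7 drops to a single bond.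
B: Then C1 becomes a spiro centre, shared by two small rings, one made of carbons C1, C4 and C7, the other holding C8 and both nitrogens.
A: Yes, as drawn. Two bonds form, one breaks. The whole change is `[H]/N=[C:4]1/[C:8](=O)NN[C:1]1=[CH2:7]>>[H]/N=[C:4]1\[CH2:7][C:1]12NN[C:8]2=O`.
B: How high is the saddle point for such a shift, and where does the product lie against the reactant? And how does the number depend on the level that is asked?
A: The convention comes before any energy: barriers are counted from the minimum at the reactant end of the path; unless something else is named they are given in electronic energy, in the gas phase, at B3LYP-D3(BJ)/def2-SVP. The saddle point and the minima on both sides were optimised at that level, and every other level is a single point on those structures.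
B: Start with the geometry's own level, then.
A: There the calculation finds a barrier of 96.8 kcal/mol in electronic energy above the minimum at the reactant end of the path at B3LYP-D3(BJ)/def2-SVP in the gas phase. For the product side it has a reaction energy in electronic energy between the minima at the two ends of the path at B3LYP-D3(BJ)/def2-SVP in the gas phase that comes to 41.0 kcal/mol.
B: What does the dispersion term do to it?
A: Leaving the term out, one obtains a barrier of 96.4 kcal/mol in electronic energy above the minimum at the reactant end of the path at B3LYP/def2-SVP//B3LYP-D3(BJ)/def2-SVP in the gas phase. Computed this way, at B3LYP-D3(BJ)/def2-SVP, in electronic energy, the D3(BJ) dispersion term moves the barrier, counted from the minimum at the reactant end of the path, by 0.5 kcal/mol, which counts as about the same.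
B: And the reaction energy there?
A: The computed value is a reaction energy in electronic energy between the minima at the two ends of the path at B3LYP/def2-SVP//B3LYP-D3(BJ)/def2-SVP in the gas phase that comes to 39.9 kcal/mol.
B: Now the next level by name.
A: The single points yield a barrier of 96.9 kcal/mol in electronic energy above the minimum at the reactant end of the path at M06-2X/def2-TZVP//B3LYP-D3(BJ)/def2-SVP in the gas phase. Against the geometry's own level, in electronic energy in the gas phase, the change from B3LYP-D3(BJ)/def2-SVP to M06-2X/def2-TZVP//B3LYP-D3(BJ)/def2-SVP moves the barrier, counted from the minimum at the reactant end of the path, by 0.1 kcal/mol, which counts as about the same.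
B: Its reaction energy?
A: This level has a reaction energy in electronic energy between the minima at the two ends of the path at M06-2X/def2-TZVP//B3LYP-D3(BJ)/def2-SVP in the gas phase that comes to 36.2 kcal/mol.
B: One level remains. What comes out for both quantities?
A: The same structures show a barrier of 98.1 kcal/mol in electronic energy above the minimum at the reactant end of the path at ωB97M-V/def2-TZVP//B3LYP-D3(BJ)/def2-SVP in the gas phase. The two minima are separated by a reaction energy in electronic energy between the minima at the two ends of the path at ωB97M-V/def2-TZVP//B3LYP-D3(BJ)/def2-SVP in the gas phase that comes to 36.5 kcal/mol.
B: And the shift of the barrier?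
A: In the calculation, in electronic energy in the gas phase, the change from B3LYP-D3(BJ)/def2-SVP to ωB97M-V/def2-TZVP//B3LYP-D3(BJ)/def2-SVP raises the barrier, counted from the minimum at the reactant end of the path, by 1.2 kcal/mol.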